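Student: How does the reaction `CC[C:2](C)(C)[C:1](=[O:6])[N-:9][Cl:4]>>CC[C:2](C)(C)[N:9]=[C:1]=[O:6].[Cl-:4]` run, bond by bond?

Tutor: Start with the bonds that have to be made and broken. On the left, C2 carries an ethyl group and two methyl groups and is bonded to C1. C1 is double-bonded to O6 and single-bonded to N9, and N9 holds Cl4 and the negative charge. On the right, C2 is bonded to N9, and Cl4 stands alone as the chloride ion, now with the negative charge. So one bond forms, C2-N9, and two bonds break, C2-C1 and N9-Cl4. C1-N9 rises to a double bond, as the drawing on the right shows. Notice that N9 stands in two of these changes: it takes on C2 and gives up Cl4. C2 stands in two as well: it gives up C1 and takes on N9.

As drawn, from left to right, this step is a Hofmann rearrangement of an N-haloamide anion to an isocyanate and a halide ion.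

Three things are open: where the transition state lies, how high the barrier is, and how the three bonds are timed against one another. We take them along the path, from the reactant end to the product end. For the numbers that come, unless something else is named, barriers are counted from the minimum at the reactant end of the path and given in electronic energy, in a conductor-like polarizable continuum model of water, at B3LYP-D3(BJ)/ma-def2-SVP (with p functions on hydrogen); the geometries were optimised in that medium too. Further, by bond order is meant the Wiberg bond order in the IAO basis.

Where on the path does the transition state lie? 32% of the stretch of the path in which the bonds change lies before the transition state. Now watch C2-N9, C2-C1 and N9-Cl4: once 32% of the stretch of the path in which the bonds change lies behind, the electronic energy at B3LYP-D3(BJ)/ma-def2-SVP (with p functions on hydrogen) in a conductor-like polarizable continuum model of water has come to 12.3 kcal/mol above the minimum at the reactant end of the path; C2-N9 measures 2.22 Å (bond order 0.20), C2-C1 measures 1.79 Å (0.54), N9-Cl4 measures 2.39 Å (0.35).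

How high is the barrier? The calculation gives a 12.3 kcal/mol barrier at B3LYP-D3(BJ)/ma-def2-SVP (with p functions on hydrogen) in a conductor-like polarizable continuum model of water, in electronic energy, above the minimum at the reactant end of the path. Beside it stands a 20.4 kcal/mol barrier at ωB97M-V/def2-TZVP//B3LYP-D3(BJ)/ma-def2-SVP (with p functions on hydrogen) in a conductor-like polarizable continuum model of water, in electronic energy, above the minimum at the reactant end of the path.

By bond order, how far have the three bonds got at the transition state? The three forming and breaking bonds have made 41% of their change in bond order at the transition state, on average: by that measure (under 40% early, over 60% late) it is central; where it lies on the way, in per cent of the stretch, is another measure. And how does N9-Cl4 stand against C2-N9 and C2-C1 at that saddle point? At the transition state, N9-Cl4 is further along than C2-N9, and at the transition state, N9-Cl4 is further along than C2-C1.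

The path runs in one stage. Do the bonds change together or one after the other? Along the path N9-Cl4 changes before C2-N9, and along the path C2-N9 lags behind C2-C1. Each of the three has its own mark on the stretch: N9-Cl4 is half changed at 27% of the stretch of the path in which the bonds change, C2-C1 is half changed at 37% of that stretch, and C2-N9 is half changed at 60% of that stretch.

Look once more at C2-N9, C2-C1 and N9-Cl4: once 99% of the stretch of the path in which the bonds change lies behind, the electronic energy at B3LYP-D3(BJ)/ma-def2-SVP (with p functions on hydrogen) in a conductor-like polarizable continuum model of water has come to 33.3 kcal/mol below the minimum at the reactant end of the path; C2-N9 measures 1.54 Å (bond order 0.83), C2-C1 measures 2.21 Å (0.05), N9-Cl4 measures 3.15 Å (0.01).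

The path goes on beyond the point at 99% of that stretch: the energy there is still 16.4 kcal/mol above the minimum at the product end of the path. For the whole step the calculation finds a -49.7 kcal/mol reaction energy at B3LYP-D3(BJ)/ma-def2-SVP (with p functions on hydrogen) in a conductor-like polarizable continuum model of water, in electronic energy, between the minima at the two ends of the path. This step's reaction energy is better taken from ωB97M-V/def2-TZVP, which on the same geometries gives -41.2 kcal/mol.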